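`CC/[N:9]=[C:2](\C)[O:8][C:5](C)=O`

Look for the bond to make, N9-C5, and the bond to break, O8-C5, in this reaction: `CC/[N:9]=[C:2](\C)[O:8][C:5](C)=O>>CC[N:9]([C:2](C)=[O:8])[C:5](C)=O`. As drawn, from left to right, this step is a Mumm rearrangement. What is the reactant? It is an open chain: N9 carries an ethyl group and a double bond to C2, and C2 also carries a methyl group and O8. O8 links C2 to C5, the carbon of an acetyl group, which has its methyl group and its own carbonyl oxygen. And the two bonds at C2? C2-N9 drops to a single bond, and C2-O8 rises to a double bond. What do you have in the product? An imide: N9 bears the ethyl group, C2 and C5, and O8 is a carbonyl oxygen on C2 alone. The two barriers are taken from the reactant at its lowest located minimum; one level serves throughout, B3LYP-D3(BJ)/def2-SVP in the gas phase, for geometries and harmonic frequencies too; in this class one molecule passes through the saddle point. The zero-point energy is the vibrational energy left at absolute zero; the saddle point's share less the starting point's is added to the electronic barrier. This step shows 18.1 kcal/mol as electronic barrier and 17.3 kcal/mol with zero-point energy, hence a correction of -0.8 kcal/mol. Counted over 155 of the class's steps, the correction has a median of -0.8 kcal/mol; the middle four fifths reach from -1.1 kcal/mol to -0.6 kcal/mol; the step told here lies inside that range. For a further step of the class: its electronic barrier less 0.8 kcal/mol, margin 0.3 kcal/mol: enough in at least four of five counted steps. For this step the median correction gives 17.3 kcal/mol, the computed barrier 17.3 kcal/mol: a gap of 0.0 kcal/mol, inside the margin.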